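Look with me at the groups on and next to the reacting atoms in this drawing: `C/C(CC#N)=[C:5]1/[CH2:8][C:6](=O)[O:2]1>>CC(CC#N)=[C:5]=[CH2:8].O=[C:6]=[O:2]`. The step drawn here, read from left to right, is a loss of carbon dioxide from a 4-alkylidene beta-lactone to an allene. The reactant holds one four-membered ring. What sits on C5? C5 is bonded to O2 and C8, and an exocyclic double bond joins it to a carbon bearing a methyl group and a cyanomethyl group. And on C8? Two hydrogens: C8 is a methylene carbon, linking C5 to C6. C6 is a carbonyl carbon, with its doubly bonded oxygen and a single bond to O2. What do you find on the other side? There are two molecules. One is the allene `[CH2:8]=[C:5]=C(C)CC#N`, in which C5 is the central carbon and C8 is the methylene end. The other is carbon dioxide, `O=[C:6]=[O:2]`, in which C6 stands between O2 and the carbonyl oxygen of the reactant. Which bonds are gone? C8-C6 breaks, and O2-C5 breaks. Which are new on the product side? The new double bonds lie between atoms already joined in the reactant: C8-C5 rises to a double bond, and C6-O2 rises to a double bond.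

A reaction energy is the difference between the separate, relaxed molecules of the two sides; only the level of the energy changes: the geometries are those of B3LYP-D3(BJ)/def2-SVP; the energies are electronic, in the gas phase. For this step the calculation gives a reaction energy of 0.6 kcal/mol at M06-2X/def2-TZVP and of 1.8 kcal/mol at ωB97M-V/def2-TZVP: a shift of +1.2 kcal/mol. Among the 60 steps counted for this class, the shift has its median at +1.5 kcal/mol; +1.3 kcal/mol to +2.1 kcal/mol holds eight of ten; this step, one of those counted, lies under that span. On a further step of the class, add 1.5 kcal/mol to the value at M06-2X/def2-TZVP, and the result estimates its reaction energy at ωB97M-V/def2-TZVP; the margin is 0.6 kcal/mol, as far as that span reaches from the median; that margin is on the change of level alone. For this step the rule yields 0.6 kcal/mol plus 1.5 kcal/mol, that is 2.1 kcal/mol, where ωB97M-V/def2-TZVP gives 1.8 kcal/mol; 0.3 kcal/mol apart, inside the margin; since the margin is the span's longer side, a step beyond the end nearer the median can still lie inside it.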